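What does it take to run `C=[C:6]=[CH:1][N:8](C)[C:3](C)=O>>C=[C:6]([C:3](C)=O)/[CH:1]=[N:8]/C`, and how close can somebody come to the answer from the structures alone?

The forecaster thought of an acetyl group on the move, from N8 over to C6, the central carbon of the allene. Let us check that against the drawing before going on. On the left, C3 carries a methyl group and the carbonyl oxygen and is bonded to N8, which also carries a methyl group and C1. C1 is doubly bonded to C6, and C6 is doubly bonded to the methylene end. On the right, C3 sits on C6, and N8 is doubly bonded to C1. So C3-C6 forms and N8-C3 breaks, while N8-C1 rises to a double bond and C1-C6 drops to a single bond. The reacting atoms N8, C1, C6 and C3 make up a ring of four atoms at the transition state.

Now follow the forecaster's reasoning, one cost at a time. The forecaster reasoned that C3 would have to cross this ring with poor orbital alignment. It expected C3 to bond to C6 while the strong amide bond to N8 was still breaking. It also expected a price for losing the conjugation between N8 and the carbonyl group. Some help should come from the enamine-like character of C6, and the methyl group on nitrogen should support the developing iminium character. The forecaster judged that neither help would remove the cost of the four-atom ring. The forecaster then guessed a figure for the barrier.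

The geometry came next in that reasoning. The forecaster pictured a long C3-C6 bond at the transition state. It expected N8-C3 to be stretched well beyond its amide length. The forecaster concluded that the transition state should be central because bond making and bond breaking would proceed together and the reaction would be only moderately exothermic.

With that reasoning laid out, we can turn to the calculation and take each item in turn. Energies are given in electronic energy at ωB97M-V/def2-TZVP//B3LYP-D3(BJ)/def2-SVP in the gas phase, unless something else is named, and a barrier is counted from the minimum at the reactant end of the path. Begin with the energy balance of the step, where the calculation arrives at a reaction energy in electronic energy between the minima at the two ends of the path at ωB97M-V/def2-TZVP//B3LYP-D3(BJ)/def2-SVP in the gas phase that comes to -7.7 kcal/mol. For the climb itself the computed value is a 44.8 kcal/mol barrier in electronic energy above the minimum at the reactant end of the path at ωB97M-V/def2-TZVP//B3LYP-D3(BJ)/def2-SVP in the gas phase. The blind forecast of 38.0 kcal/mol for the barrier in electronic energy above the minimum at the reactant end of the path at ωB97M-V/def2-TZVP//B3LYP-D3(BJ)/def2-SVP in the gas phase came out 6.8 kcal/mol too low. The structure at the top of that climb has a single imaginary frequency of 496i cm-1, and along the path the bonds change in one stage.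

Now look at the two bonds that carry the exchange of partners, starting with the one that is given up. The calculation has N8-C3 measuring 1.39 Å at the reactant end of the path. Against it stands N8-C3 measuring 1.57 Å at the transition state. The forecast of 1.92 Å for N8-C3 came out 0.35 Å too long. The new bond appears as C3-C6 measuring 1.52 Å at the product end of the path. Against that stands C3-C6 measuring 1.96 Å at the transition state. The forecast of 2.10 Å for C3-C6 came out 0.14 Å too long, which counts as a hit.

Lengths are one measure, and electrons give us another. The bond orders are of Wiberg's kind, in the IAO basis and the charges are IAO charges, at B3LYP-D3(BJ)/def2-SVP. In those terms the calculation has a bond order of 0.47 for C3-C6 at the transition state and a bond order of 0.75 for N8-C3. The other two bonds of the reacting ring show a bond order of 1.51 for N8-C1 and a bond order of 1.33 for C1-C6. For the carbonyl carbon the calculation assigns a charge of 0.42 e on C3 at the reactant end of the path, then a charge of 0.39 e on C3 at the transition state. For the nitrogen the pair is a charge of -0.16 e on N8 at the reactant end of the path, then a charge of -0.09 e on N8 at the transition state. The central carbon of the allene has a charge of -0.02 e on C6 at the reactant end of the path, then a charge of -0.15 e on C6 at the transition state.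

One more view comes from the motion across the top of the climb: of the stretching of the two forming and breaking bonds in the imaginary mode, C3-C6 makes up 83%. The last question is how far the bonds have come. C3-C6 stands at 47% of its change in bond order at the transition state, and N8-C3 stands at 35% of its change in bond order. On average the two forming and breaking bonds stand at 41% of their change in bond order, and the calculation gives a synchronicity of 0.84 at the transition state. As to the look of the whole arrangement, the blind forecast that the transition state would be central holds: the saddle point is central.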